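I start with what is drawn. The reaction is `CC(=O)[CH:3]=[N+:8]=[N-:4].C[C:2]#[C:9]C(F)(F)F>>CC(=O)[C@H:3]1[N:8]=[N:4][C:9](C(F)(F)F)=[C:2]1C`. The diazo partner is `CC(=O)[CH:3]=[N+:8]=[N-:4]`: C3 carries an acetyl group and a hydrogen, N8 sits in the middle, and N4 is the end atom. The alkyne is `C[C:2]#[C:9]C(F)(F)F`: C2 carries a methyl group and C9 carries the trifluoromethyl group. In the other member the group on C9 is ethyl: `CC[C:9]#[C:2]C`. That is the one change, and I fix it in my mind. N4-C9 forms at C9, so the varied group stands directly on an atom that gains a bond. C3-C2 forms as well. The product `CC(=O)[C@H]1N=NC(C(F)(F)F)=C1C` has a five-membered ring.

Now the forecast from the structures alone. The forecaster reasoned that the acetyl group would lower both frontier orbitals of the dipole. It expected the ethyl and methyl alkyne to have high-lying frontier orbitals and a weak interaction with this dipole. It reasoned that the trifluoromethyl group would lower the empty orbital of the alkyne and polarize the triple bond. The forecaster expected C2 to become the electrophilic site for attack by C3. The forecaster expected the trifluoromethyl member to have the lower barrier, and it guessed how wide the gap would be.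

What follows is electronic energy at ωB97M-V/def2-TZVP on geometries from B3LYP-D3(BJ)/def2-SVP in the gas phase, with each barrier counted from the separated molecules, wherever nothing else is named. Which member sits where: the blind forecast that the trifluoromethyl member would have the lower barrier holds: the barrier in electronic energy above the separated molecules at ωB97M-V/def2-TZVP//B3LYP-D3(BJ)/def2-SVP in the gas phase for the trifluoromethyl member, 16.5 kcal/mol, is lower than that for the ethyl member, 20.2 kcal/mol. The blind forecast of 5.0 kcal/mol for the gap by which the trifluoromethyl member would lie below the other, both barriers taken in electronic energy above the separated molecules at ωB97M-V/def2-TZVP//B3LYP-D3(BJ)/def2-SVP in the gas phase, came out 1.3 kcal/mol too large, which counts as a hit. In the calculation, the barrier in electronic energy above the separated molecules at ωB97M-V/def2-TZVP//B3LYP-D3(BJ)/def2-SVP in the gas phase of the trifluoromethyl member lies 3.7 kcal/mol below that of the ethyl member.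

Now I look at each transition state. Bond orders are Wiberg bond orders in the IAO basis and charges are IAO charges, at B3LYP-D3(BJ)/def2-SVP. The transition state is early in both members. The group stands on C9, and I ask about N4-C9 now. In the ethyl member, C3-C2 and N4-C9 are about equally far along at the transition state of the ethyl member. Across the pair, the two members are about the same in the mean share of their change in bond order that the two forming bonds have made, the charge on C3 and the synchronicity, all at the transition state.

I read the charges atom by atom, starting where the group sits. The charge on C9 at the transition state of the ethyl member, -0.07 e, is more positive than that at the transition state of the trifluoromethyl member, -0.16 e. At the other end of that new bond, the charge on N4 at the transition state of the ethyl member, -0.08 e, is more negative than that at the transition state of the trifluoromethyl member, -0.04 e.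

Then I go to the end of the step. Both members arrive at their ring, and the reaction energy in electronic energy between the separate, relaxed molecules of the two sides at ωB97M-V/def2-TZVP//B3LYP-D3(BJ)/def2-SVP in the gas phase for the ethyl member, -48.9 kcal/mol, is higher than that for the trifluoromethyl member, -50.0 kcal/mol. I check the second set of energies too: the barrier in electronic energy above the separated molecules at B3LYP-D3(BJ)/def2-SVP in the gas phase for the ethyl member, 16.1 kcal/mol, is higher than that for the trifluoromethyl member, 13.0 kcal/mol.

That leaves C2, where C3-C2 forms. The charge on C2 at the transition state of the trifluoromethyl member, 0.01 e, is more positive than that at the transition state of the ethyl member, -0.06 e.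

Does the charge on C2 go along with the barrier here?

In this pair the lower barrier in electronic energy above the separated molecules at ωB97M-V/def2-TZVP//B3LYP-D3(BJ)/def2-SVP in the gas phase goes with the more positive charge on C2 at the transition state.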